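You ask: for the step `c1(scc(n1)C(=O)O)[C@H]1CC[C@H]2[C@H](C[C@@H]([C@@H]2COc2cc(c(Cl)cc2)C)[OH:3])O1.O=[C:5](C)[n+:4]1cn(cc1)C.CC([O-:1])=O>>c1(Cl)c(C)cc(cc1)OC[C@@H]1[C@H]2CC[C@H](c3nc(C(O)=O)cs3)O[C@H]2C[C@@H]1[O:3][C:5](C)=O.[OH:1]C(=O)C.n1(cc[n:4]c1)C`, how high is the barrier, and how long are O3-C5 and O3-H3 at the saddle point?

The forecaster's first thought was that the acetyl methylimidazolium should be a very strong acylating agent, because its positively charged ring would leave as a neutral group. It reasoned that the carbonyl carbon C5 should be highly electrophilic. The forecaster saw the structures, the changing bonds, the method and what was asked, and no number.

What happens here is an acyl transfer from an acyl imidazolium ion to an alcohol, with a carboxylate taking the proton.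

Let us read the drawing together. The substrate carries its hydroxyl group, O3 with H3, on a ring of five carbon atoms. The acetyl carbon C5 of the acetyl methylimidazolium is bonded to the ring nitrogen N4, which bears the formal positive charge. The acetate carries the formal negative charge on O1. On the right of the arrow, O3-C5 is a new bond and H3-O1 is a new bond, while C5-N4 is lost and O3-H3 is lost.

Now back to the forecaster's reasoning. The forecaster pictured the reactants in the gas phase as a tightly bound ion pair. It reasoned that part of that stabilisation must be given up, and that charge neutralisation should add little to the barrier. The forecaster assumed a single transition state with carbon-oxygen bond formation and proton transfer coupled. It reasoned that a free alkoxide would be far more basic than acetate, so the proton should not leave ahead of the attack. The forecaster thought that O3 must first build substantial bonding to C5, and that this should acidify the hydroxyl group. H3 should then move toward O1. The forecaster expected a fairly advanced but long O3-C5 bond. It expected a clearly stretched O3-H3 bond, with the proton approaching the midpoint between the two oxygens. The forecaster reasoned that the activated electrophile and the internal base should help the barrier, while the stable ion pair and the ordered geometry should keep it from vanishing.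

Now to the calculation, one question at a time.

A neural network potential named OrbMol v2 supplied both energies and geometries. The potential stands in for ωB97M-V/def2-TZVPD. A small network trained on similar steps at the potential's target DFT level corrected the electronic energies. Gas-phase electronic energy is meant, measured from the reactant-side minimum; at the start of the path the molecules lie together as a single complex.

How high is the barrier? For this step the calculation returns an activation barrier of 10.6 kcal/mol. The blind guess of 12.0 kcal/mol for the barrier turned out 1.4 kcal/mol too high. The step as a whole carries an energy of reaction of -14.3 kcal/mol, between the minima at either end, the products lying together as one complex. The start is one located arrangement of the partners, in one conformer, which need not be the lowest.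

Now the geometry, bond by bond. Begin with O3-C5, the bond that the product keeps. The optimised geometries place O3-C5 at 1.36 Å at the end of the path and O3-C5 at 1.87 Å at the saddle. The guess of 1.72 Å for O3-C5 proved 0.15 Å too short.

The bond to the ring nitrogen comes next, with C5-N4 of length 1.46 Å at the reactant end and C5-N4 at 1.52 Å at the saddle point. On the acetate side, the computed structures have H3-O1 measuring 0.98 Å at the path's end and H3-O1 at 1.11 Å at the saddle point.

Lengths can be joined by bond orders, which let us compare unlike bonds on one scale. The bond orders are Wiberg values, computed with GFN2-xTB. The two bonds at C5 carry an O3-C5 bond order of 0.41 at the saddle and a C5-N4 bond order of 0.81. Around H3 the same analysis has an H3-O1 bond order of 0.56 and an O3-H3 bond order of 0.27. By these bond orders the proton transfer is further along than the attack at the saddle, so the guess that the proton would not run ahead did not hold.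

The remaining length to look at is that of the hydroxyl bond. The calculated geometries show O3-H3 measuring 0.99 Å at the path's start and O3-H3 at 1.32 Å at the saddle. The guess of 1.18 Å for O3-H3 ended up 0.14 Å too short. Zero-point energy is left out of the electronic energies, and a hydrogen moves in this step. At the end of this path the imidazole has left the carbon; a shallow tetrahedral adduct on the way is not ruled out at the reference level.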